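`[N-:3]=[N+:2]=[O:8].c1cc([C:5]#[CH:6])ccn1`

Reading the structures first. On the alkyne, C5 carries the pyridine ring, attached through the ring carbon opposite the ring nitrogen, and C6 carries only a hydrogen. On the triatomic, N3 is the end nitrogen with the formal negative charge, N2 is the central nitrogen with the formal positive charge, and O8 is the other end. The step to think through is `[N-:3]=[N+:2]=[O:8].c1cc([C:5]#[CH:6])ccn1>>c1cc(-[c:5]2[n:3][n:2][o:8][cH:6]2)ccn1`. As drawn, from left to right, this step is a 1,3-dipolar cycloaddition of nitrous oxide to an alkyne. O8-C6 and N3-C5 are the new bonds, and C5, C6, O8, N2 and N3 close into a five-membered ring that keeps the pyridine ring on C5.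

What would the climb to that ring cost, and what would the ring be worth? The forecaster reasoned that bending and polarizing the triatomic would dominate the barrier. It expected two pi bonds traded for two sigma bonds to release energy. The forecaster judged that the fragile nitrogen-oxygen and nitrogen-nitrogen bonds of the product ring would temper that release.

Now the height, with the convention up front: what follows is electronic energy at ωB97M-V/def2-TZVP on geometries from B3LYP-D3(BJ)/def2-SVP in the gas phase wherever nothing else is named, with each barrier counted from the separated molecules. The calculation gives this saddle point a 29.8 kcal/mol barrier in electronic energy above the separated molecules at ωB97M-V/def2-TZVP//B3LYP-D3(BJ)/def2-SVP in the gas phase. The blind forecast of 27.0 kcal/mol for the barrier in electronic energy above the separated molecules at ωB97M-V/def2-TZVP//B3LYP-D3(BJ)/def2-SVP in the gas phase came out 2.8 kcal/mol too low.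

That is the bare number, and the other kinds of energy start from it. Zero-point energy is the vibrational energy a molecule keeps even in its lowest state. With that term in, the step shows a 30.5 kcal/mol barrier in electronic energy with zero-point energy above the separated molecules at ωB97M-V/def2-TZVP//B3LYP-D3(BJ)/def2-SVP in the gas phase. Enthalpy is next, with a 29.8 kcal/mol barrier in enthalpy above the separated molecules at ωB97M-V/def2-TZVP//B3LYP-D3(BJ)/def2-SVP in the gas phase. Then comes free energy, where the harmonic treatment gives a 40.2 kcal/mol barrier in free energy (harmonic, 1 atm) above the separated molecules at ωB97M-V/def2-TZVP//B3LYP-D3(BJ)/def2-SVP in the gas phase. Treating the low modes after Grimme gives a 40.9 kcal/mol barrier in free energy (low modes after Grimme, 1 atm) above the separated molecules at ωB97M-V/def2-TZVP//B3LYP-D3(BJ)/def2-SVP in the gas phase. Changing the standard state, the harmonic treatment gives a 38.3 kcal/mol barrier in free energy (harmonic, 1 M) above the separated molecules at ωB97M-V/def2-TZVP//B3LYP-D3(BJ)/def2-SVP in the gas phase, and the Grimme treatment gives a 39.0 kcal/mol barrier in free energy (low modes after Grimme, 1 M) above the separated molecules at ωB97M-V/def2-TZVP//B3LYP-D3(BJ)/def2-SVP in the gas phase.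

Now keep the geometries and swap the method. On the geometries optimised at B3LYP-D3(BJ)/def2-SVP, the saddle point's and those of the minima on both sides, the barrier in electronic energy above the separated molecules in the gas phase comes to 24.6 kcal/mol at B3LYP-D3(BJ)/def2-SVP, 27.1 kcal/mol at B3LYP/6-31G(d), 28.0 kcal/mol at B3LYP-D3(BJ)/def2-TZVP and 29.8 kcal/mol at ωB97M-V/def2-TZVP. Taking the geometry's own level as the reference, in electronic energy in the gas phase, the change from B3LYP-D3(BJ)/def2-SVP to B3LYP/6-31G(d)//B3LYP-D3(BJ)/def2-SVP raises the barrier, counted from the separated molecules, by 2.5 kcal/mol. From the same reference, in electronic energy in the gas phase, the change from B3LYP-D3(BJ)/def2-SVP to B3LYP-D3(BJ)/def2-TZVP//B3LYP-D3(BJ)/def2-SVP raises the barrier, counted from the separated molecules, by 3.4 kcal/mol.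

Solvent shifts come last. Going from the gas phase to a conductor-like polarizable continuum model of acetonitrile at B3LYP-D3(BJ)/def2-SVP, in electronic energy, raises the barrier, counted from the separated molecules, by 1.8 kcal/mol. Next, going from the gas phase to the SMD (solvation model based on density) continuum model of acetonitrile at B3LYP-D3(BJ)/def2-SVP, in electronic energy, moves the barrier, counted from the separated molecules, by 0.6 kcal/mol, which counts as about the same. For a second solvent, going from the gas phase to the SMD (solvation model based on density) continuum model of toluene at B3LYP-D3(BJ)/def2-SVP, in electronic energy, moves the barrier, counted from the separated molecules, by 0.1 kcal/mol, which counts as about the same.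

Where does the step lead? The path has a -42.8 kcal/mol reaction energy in electronic energy between the minima at the two ends of the path at ωB97M-V/def2-TZVP//B3LYP-D3(BJ)/def2-SVP in the gas phase. The geometry's own level gives a -40.8 kcal/mol reaction energy in electronic energy between the minima at the two ends of the path at B3LYP-D3(BJ)/def2-SVP in the gas phase. The separated species give a -45.2 kcal/mol reaction energy in electronic energy between the separate, relaxed molecules of the two sides at ωB97M-V/def2-TZVP//B3LYP-D3(BJ)/def2-SVP in the gas phase. The blind forecast of -28.0 kcal/mol for the reaction energy in electronic energy between the separate, relaxed molecules of the two sides at ωB97M-V/def2-TZVP//B3LYP-D3(BJ)/def2-SVP in the gas phase came out 17.2 kcal/mol too high.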